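`[CH3:9][OH:1].FC(F)(F)[C:7](c1ccccn1)=[O:6]>>[CH2:9]=[O:1].FC(F)(F)[C@H:7](c1ccccn1)[OH:6]`

`[CH3:9][OH:1].N#Cc1cccc([C:7](C(F)(F)F)=[O:6])c1>>[CH2:9]=[O:1].N#Cc1cccc([C@@H:7](C(F)(F)F)[OH:6])c1`

As drawn, from left to right, either reaction is an uncatalysed transfer of two hydrogens from an alcohol to a carbonyl group.

The two structures differ at one position, the group on C7: the 2-pyridyl member carries a 2-pyridyl ring there, and the 3-cyanophenyl member carries a 3-cyanophenyl ring. The alcohol in each reaction is methanol, in which C9 is bonded to O1, H9 and two further hydrogens, and O1 bears H1. The carbonyl partner in each reaction is a ketone: C7 is double-bonded to O6 and also bears a trifluoromethyl group and the varied ring. In both members, H9-C7 forms and H1-O6 forms, while H9-C9 breaks and O1-H1 breaks. C9-O1 rises to a double bond, and C7-O6 drops to a single bond. The varied ring is bonded directly to C7 through one ring carbon, and it therefore sits on a reacting atom, the one that receives H9. In the 2-pyridyl ring, the ring nitrogen stands next to that ring carbon. The 3-cyanophenyl ring has six ring carbons, and its cyano group sits on a ring carbon separated from the point of attachment by one further ring carbon. The products of each reaction are formaldehyde, which contains C9 and O1, and a secondary alcohol, in which C7 bears the former H9, O6 with the former H1, the trifluoromethyl group and the varied ring. Each of these alcohols is drawn as a single configuration at C7.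

All barriers here are electronic energies in the gas phase; both members' barriers are counted from the separated molecules; the energies at both levels rest on the geometries optimised at B3LYP-D3(BJ)/def2-SVP; no lower barrier is named where the two lie within 1.0 kcal/mol. The 2-pyridyl member's barrier stands at 27.4 kcal/mol and the 3-cyanophenyl member's at 28.5 kcal/mol at M06-2X/def2-TZVP: the two lie 1.1 kcal/mol apart, and the 2-pyridyl member has the lower barrier. For the 2-pyridyl member the barrier at ωB97M-V/def2-TZVP is 28.5 kcal/mol, for the 3-cyanophenyl member it is 29.6 kcal/mol; the gap is 1.1 kcal/mol, and the lower barrier is the 2-pyridyl member's. With the change of level the 2-pyridyl member's barrier moves by +1.1 kcal/mol and the 3-cyanophenyl member's by +1.1 kcal/mol; the gap, the 3-cyanophenyl member's barrier less the 2-pyridyl member's, stays at +1.1 kcal/mol: unchanged to the tenth. Among 250 counted pairs that 226 reactions of the class form, a single barrier moves by a median of 1.3 kcal/mol, the gap of a pair by a median of 0.2 kcal/mol, signs left aside; eight of ten gaps stay within 0.3 kcal/mol; the order that is called at M06-2X/def2-TZVP, in 124 pairs, stands at ωB97M-V/def2-TZVP in 112, is turned round in none and is too close to call in 12; this pair is among those counted. As for a further pair of this class, carry the gap over from M06-2X/def2-TZVP to ωB97M-V/def2-TZVP unchanged and allow 0.3 kcal/mol, which covers eight cases of ten; against a gap's 0.2 kcal/mol, a barrier's own median move is 1.3 kcal/mol: twice as much or more; these numbers are on the change of level alone, not on how true either level is. Worked on this pair: a move of 0.0 kcal/mol, within the allowance of 0.3 kcal/mol; the pair's order holds: the 2-pyridyl member has the lower barrier at M06-2X/def2-TZVP and at ωB97M-V/def2-TZVP.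

How often such an estimate holds was counted on some computed cases of the class; for further cases it may hold less often.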